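Which bonds have to be made and which have to be broken in `COC(=O)c1ccc(-[c:6]2[n:5][n:10][cH:8][n:2][n:11]2)cc1.[CH:4]#[CH:1]>>COC(=O)c1ccc([C@:6]23[N:5]=[N:10][C@H:8]([N:2]=[N:11]2)[CH:1]=[CH:4]3)cc1`?

As drawn, from left to right, this step is a Diels-Alder reaction of an azine with an alkyne.

What are the two molecules on the left? The azine, `COC(=O)c1ccc(-c2nncnn2)cc1`, is a tetrazine: a six-membered ring of four nitrogen atoms and two carbon atoms. Its partner, `C#C`, is acetylene, the alkyne with just two carbon atoms and a triple bond between them.

What stands at the reacting atoms? C6 and C8 are the ring carbons of the azine, and they lie opposite each other across the ring. C6 carries a benzene ring with a methyl ester group at its para position. C8 carries a hydrogen atom. C4 and C1, the alkyne carbons, each carry a hydrogen atom.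

Which bonds are new on the product side? Two bonds form: C6-C4 joins the substituted ring carbon to one alkyne carbon, and C8-C1 joins the other ring carbon to the other alkyne carbon.

Which bonds are gone? As drawn, no link between two atoms is lost; bond types change instead. C6-N5, C6-N11, N10-C8 and N2-C8 drop to single bonds. N5-N10 and N11-N2 rise to double bonds. C4-C1 drops from a triple bond to a double bond.

What is the product? `COC(=O)c1ccc([C@:6]23[CH:4]=[CH:1][C@H:8]([N:10]=[N:5]2)[N:2]=[N:11]3)cc1` is one bicyclic molecule: C6 and C8 are its bridgeheads, linked by three bridges of two atoms each, N5-N10, N11-N2 and C4-C1.

Throughout this class two molecules become one; each reaction energy is the difference between the separate, relaxed molecules of the two sides: what the product side has, less what the reactant side has; the geometries, the harmonic frequencies and the energies all come from one level, B3LYP-D3(BJ)/def2-SVP in the gas phase; free energies are for ideal gases at 298.15 K, each species at 1 atm; the entropy term of a correction is minus that temperature times the change of entropy, so a loss of entropy gives it a plus sign. The correction of this step is +14.2 kcal/mol: its reaction energy is -37.4 kcal/mol in electronic energy and -23.2 kcal/mol in free energy. +12.2 kcal/mol is the entropy term by itself: two freely moving molecules have become one, which trades translation and rotation for vibration; the rest of the correction, +2.0 kcal/mol, is zero-point energy and thermal enthalpy. Across all classes, over 30,148 computed steps in which two molecules become one (none larger than 28 non-hydrogen atoms), the middle one of the corrections is +18.1 kcal/mol; four in five stay between +16.0 kcal/mol and +19.8 kcal/mol; for a similar step of a class not counted here the rule by the count of molecules says: add 18.1 kcal/mol to its electronic reaction energy; margin 2.1 kcal/mol. That count is mostly of cycloadditions, though, and a whole class of any kind can lie outside its margin, often at about 15 kcal/mol. In this class by itself 182 steps are counted: a median correction of +17.7 kcal/mol, with four in five from +15.7 kcal/mol to +19.3 kcal/mol; this step lies under that range. On a further step of the class the estimate of the reaction energy in free energy is its electronic reaction energy plus 17.7 kcal/mol, with a margin of 2.0 kcal/mol, that range's farthest reach from its median, which covers at least four in five of the counted steps; such a margin covers the correction alone and says nothing of how accurate either reaction energy is. On this step the rule by the count of molecules gives -19.3 kcal/mol against -23.2 kcal/mol computed: 3.9 kcal/mol apart, outside the count's margin of 2.1 kcal/mol. By the class's median, -37.4 kcal/mol plus 17.7 kcal/mol, the estimate for this step is -19.7 kcal/mol: a gap of 3.5 kcal/mol to the computed -23.2 kcal/mol, outside the class's margin of 2.0 kcal/mol; of the two the class's rule lands nearer.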